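Take the step as drawn: `COC(OC)[S@:5](C)=O.C[C:7](=[O:9])[O:1][OH:8]>>COC(OC)[S@:5](C)(=O)=[O:8].C[C:7]([OH:9])=[O:1]`. What sits on the reacting atoms? S5 carries a methyl group, an oxygen drawn double, and a carbon bearing two methoxy groups and one hydrogen. In the other molecule, C7 carries a methyl group, O9 drawn double, and O1. You then find O1 joined to O8, and O8 bears H8. The step drawn here, read from left to right, is an oxidation of a sulfoxide to a sulfone by a peracid. The barrier is computed for the neutral sulfoxide and the neutral peracid in the gas phase, so it gives no rate, and this step alone does not show how a sulfoxide compares with its sulfide.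

Now follow the atoms. Which oxygen ends up on sulfur? It is O8, the end oxygen of the peroxide unit: S5-O8 forms and O8-O1 breaks. And where does H8 go? You see O8-H8 break and H8-O9 form, on the oxygen that was the carbonyl oxygen. C7-O9 drops to a single bond, and O1-C7 rises to a double bond. In the product from the sulfoxide, S5 now bears two oxygens drawn double, O8 being the new one. In the other product, C7 now bears O1 drawn double and O9 with the former H8, a carboxylic acid group.

Gas phase, electronic energies, barriers from the separated molecules; the geometries come from B3LYP-D3(BJ)/def2-SVP. 4.4 kcal/mol at B3LYP-D3(BJ)/def2-SVP, 7.4 kcal/mol at B3LYP-D3(BJ)/def2-TZVP: this step's barrier moves by +3.0 kcal/mol between the two. For that change the class's median is +1.0 kcal/mol over 44 steps computed alike; eight of ten lie between +0.3 kcal/mol and +1.9 kcal/mol; this step lies over the upper end of that span. A next step of this class computed alike: its barrier at B3LYP-D3(BJ)/def2-SVP plus the class's median, give or take 0.9 kcal/mol, is what to expect at B3LYP-D3(BJ)/def2-TZVP: it held in eight of ten or more of these steps. Left as it stands, this step's 4.4 kcal/mol at B3LYP-D3(BJ)/def2-SVP lies 3.0 kcal/mol from its barrier at B3LYP-D3(BJ)/def2-TZVP; with the median added the sum reads 5.4 kcal/mol and misses by 2.0 kcal/mol: outside the allowance. The 44 steps counted include this step.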